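`[CH2:6]=[N+:8]=[N-:5].FC(F)[C:3]#[CH:7]>>FC(F)[C:3]1=[CH:7][CH2:6][N:8]=[N:5]1`

`O=S(=O)(c1ccccc1)[CH:6]=[N+:8]=[N-:5].FC(F)[C:3]#[CH:7]>>O=S(=O)(c1ccccc1)[C@H:6]1[N:8]=[N:5][C:3](C(F)F)=[CH:7]1`

Taken from left to right as drawn, the one reaction is a 1,3-dipolar cycloaddition of a diazo compound to an alkyne and so is the other.

The single change between the two structures lies on C6: the hydrogen member carries two hydrogens there, and the phenylsulfonyl member has a phenylsulfonyl group in place of one of them, joined to C6 through its sulfur. On the left-hand side of each reaction stand two molecules. One is the diazo compound, a chain in which C6 is double-bonded to N8 and N8 to N5, with a formal positive charge on N8 and a formal negative charge on N5. The other is the alkyne, with a triple bond between C7 and C3; C7 bears a hydrogen and C3 a difluoromethyl group. On the right-hand side stands one molecule, a five-membered ring of C3, C7, C6, N8 and N5, with no formal charges. This ring has two bonds that the left-hand side lacks, C6-C7 and N5-C3. In both members C6-N8 drops to a single bond, and C7-C3 drops to a double bond. The changed group sits directly on an atom whose bonds change, on both sides of the reaction. On the left-hand side its carbon neighbour is the diazo carbon C6. On the right-hand side it is the ring carbon C6, bonded to N8 and to C7.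

Only the medium changes; the reaction energies stay electronic and at B3LYP-D3(BJ)/def2-SVP; which member has the lower, that is the more negative, reaction energy is said only for differences above 1.0 kcal/mol; the same structures, those optimised in the gas phase, are used in both media; either member's reaction energy is a difference between the separate, relaxed molecules of the two sides: right-hand side less left-hand side.

In the gas phase the reaction energy of the hydrogen member is -58.6 kcal/mol and that of the phenylsulfonyl member -60.8 kcal/mol; the two differ by 2.2 kcal/mol, with the phenylsulfonyl member the lower.

Taken in a conductor-like polarizable continuum model of acetonitrile, the reaction energy is -60.0 kcal/mol in the hydrogen member's case and -59.7 kcal/mol in the phenylsulfonyl member's, 0.3 kcal/mol from each other: no lower member is named.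

The phenylsulfonyl member's reaction energy less the hydrogen member's equals the energy of an exchange on paper, in which the phenylsulfonyl member's reaction runs forwards and the hydrogen member's backwards.

The hydrogen member's reaction energy shifts by -1.4 kcal/mol between the gas phase and the conductor-like model of acetonitrile; the phenylsulfonyl member's shifts by +1.1 kcal/mol; that takes the difference from -2.2 kcal/mol to +0.3 kcal/mol: a change of 2.5 kcal/mol.

For 329 pairs from 315 reactions of the class, a pair's difference changes by a median of 0.6 kcal/mol, against 1.0 kcal/mol for a reaction energy alone, both as sizes; in eight pairs out of ten the change is 1.6 kcal/mol or less; a lower member can be named in the gas phase in 261 pairs: in the conductor-like model of acetonitrile the same member is lower in 227, the other in none, and the call is too close in 34; that count includes this pair.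

For one more pair from the class, take the difference in the conductor-like model of acetonitrile to be its value in the gas phase: within 1.6 kcal/mol of that value eight times out of ten; in 227 of the 261 ranked pairs the lower member stays the same; one reaction energy alone shifts by 1.0 kcal/mol in the median, more than the 0.6 kcal/mol of a difference but short of double; agreement between the two settings is counted; the accuracy of the continuum model is a separate matter.

The rule, applied to this pair, misses by 2.5 kcal/mol, outside the 1.6 kcal/mol allowed; the ranking that can be given in the gas phase, with the phenylsulfonyl member lower, is too close to call in the conductor-like model of acetonitrile.

How often such an estimate holds was counted on some computed cases of the class; for further cases it may hold less often.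

On the same geometries the more reliable ωB97M-V/def2-TZVP gives gas-phase reaction energies of -60.7 kcal/mol for the hydrogen member and -58.6 kcal/mol for the phenylsulfonyl member. By those values the hydrogen member has the lower reaction energy, the reverse of the order found above. In acetonitrile, by the same solvent shifts as above, they become -62.1 kcal/mol for the hydrogen member and -57.5 kcal/mol for the phenylsulfonyl member, so there the hydrogen member has the lower reaction energy.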